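`C/[N:1]=[CH:4]/[CH:3]=[C:9](/c1cccnc1)[O:8][C:7](C)=O`

N1-C7 has to be made and O8-C7 has to be broken in `C/[N:1]=[CH:4]/[CH:3]=[C:9](/c1cccnc1)[O:8][C:7](C)=O>>C[N:1](/[CH:4]=[CH:3]\[C:9](c1cccnc1)=[O:8])[C:7](C)=O`. The step drawn here, read from left to right, is a 1,5-shift of an acyl group from oxygen to nitrogen.

What is the molecule on the left? It is an open chain that holds an imine and an enol acetate. N1 carries a methyl group and is double-bonded to C4, which bears one hydrogen. C4 is single-bonded to C3, which also bears one hydrogen, and C3 is double-bonded to C9. C9 carries O8 and a pyridine ring. O8 links C9 to C7, the carbonyl carbon of the acetyl group, and C7 also bears a carbonyl oxygen and a methyl group.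

What is the molecule on the right? It is an open chain that holds an amide and a ketone. N1 is bound to three carbons: C4, the methyl carbon and C7. C7 is the amide carbonyl carbon. At the far end of the chain, C9 is the ketone carbon, and its substituents are C3 and the pyridine ring.

What becomes of the chain between N1 and O8 as drawn? N1-C4 drops to a single bond. C4-C3 rises to a double bond. C3-C9 drops to a single bond. C9-O8 rises to a double bond.

What is the aromatic group on the ketone carbon? It is a pyridine ring of six atoms, and one ring carbon lies between its point of attachment and its ring nitrogen.

Reaction energies are differences between the reactant and the product, each at its lowest located minimum; all energies are electronic energies in the gas phase; both levels are run on one set of geometries, from B3LYP-D3(BJ)/def2-SVP. This step's reaction energy is -12.6 kcal/mol at B3LYP-D3(BJ)/def2-SVP and -9.9 kcal/mol at ωB97M-V/def2-TZVP, a shift of +2.7 kcal/mol. Within the class, over 156 counted steps, the median shift is +2.6 kcal/mol and eight of ten fall between +0.7 kcal/mol and +3.4 kcal/mol; this step is among those counted and lies inside that span. For a further step in this class, its reaction energy at B3LYP-D3(BJ)/def2-SVP plus 2.6 kcal/mol stands for the one at ωB97M-V/def2-TZVP, with a margin of 1.9 kcal/mol, that span's farthest reach from its median; the margin tells how well the one level can stand in for the other in this class, not how accurate either is. Worked on this step, -12.6 kcal/mol plus 2.6 kcal/mol makes -10.0 kcal/mol; the value computed at ωB97M-V/def2-TZVP is -9.9 kcal/mol; the difference, 0.1 kcal/mol, is inside the margin.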